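`OC[c:4]1[c:10]([O:13][CH2:8][CH:12]=[CH2:9])[cH:3][cH:1][cH:7][cH:6]1`

Let us start with the bonds. C4-C9 forms and O13-C8 breaks; those are the two events that carry the allyl group from the oxygen to the ring carbon. Around them the drawn structures shift: C10-O13 rises to a double bond, C8-C12 rises to a double bond, and C12-C9 drops to a single bond. We go from the allyl aryl ether `C=CCOc1ccccc1CO` to the cyclohexadienone `C=CC[C@]1(CO)C=CC=CC1=O`, and with labels the whole step is `OC[c:4]1[c:10]([O:13][CH2:8][CH:12]=[CH2:9])[cH:3][cH:1][cH:7][cH:6]1>>OC[C@:4]1([CH2:9][CH:12]=[CH2:8])[C:10](=[O:13])[CH:3]=[CH:1][CH:7]=[CH:6]1`.

Note where the new bond lands. C4 already bears the hydroxymethyl group, so in the product it is a quaternary carbon with four carbon neighbours, next to the carbonyl carbon C10. The remaining ring carbons C3, C1, C7 and C6 are drawn as a diene in the product.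

At the saddle point the atoms C4, C10, O13, C8, C12 and C9 make up a ring of six, and its shape is a boat. The changes along C3, C1, C7 and C6 lie outside that ring.

Now we need energies, and a convention to go with them: energies are given in electronic energy at B3LYP-D3(BJ)/def2-SVP in the gas phase, unless something else is named, and a barrier is counted from the reactant at its lowest located minimum. The saddle point and the minima on both sides are optimised at that level, and the other levels are single points on those structures.

What do we want to know? How high is the barrier at the level of the geometries? What does each of the other levels make of it? And where does the product lie relative to the ether?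

For the height of the step, the barrier in electronic energy above the reactant at its lowest located minimum in the gas phase, always with the saddle point and the minima on both sides as optimised at B3LYP-D3(BJ)/def2-SVP, comes to 34.2 kcal/mol at B3LYP-D3(BJ)/def2-SVP, 43.0 kcal/mol at ωB97M-V/def2-TZVP and 42.5 kcal/mol at ωB97X-D/def2-TZVP.

We turn next to the reaction energies. At the level of the geometries we have a 9.3 kcal/mol reaction energy in electronic energy between the separate, relaxed molecules of the two sides at B3LYP-D3(BJ)/def2-SVP in the gas phase. The next level yields a 7.6 kcal/mol reaction energy in electronic energy between the separate, relaxed molecules of the two sides at ωB97M-V/def2-TZVP//B3LYP-D3(BJ)/def2-SVP in the gas phase. The last one yields a 7.8 kcal/mol reaction energy in electronic energy between the separate, relaxed molecules of the two sides at ωB97X-D/def2-TZVP//B3LYP-D3(BJ)/def2-SVP in the gas phase.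

That leaves the shifts in the barrier, in the same order of levels. Set against B3LYP-D3(BJ)/def2-SVP, ωB97M-V/def2-TZVP//B3LYP-D3(BJ)/def2-SVP raises the barrier, counted from the reactant at its lowest located minimum, by 8.8 kcal/mol, both in electronic energy in the gas phase. Set against B3LYP-D3(BJ)/def2-SVP, ωB97X-D/def2-TZVP//B3LYP-D3(BJ)/def2-SVP raises the barrier, counted from the reactant at its lowest located minimum, by 8.3 kcal/mol, both in electronic energy in the gas phase.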